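`O=[C:5]=[CH:1]F.CC(C)(C)C[CH:4]=[O:2]>>CC(C)(C)C[C@H:4]1[C@H:1](F)[C:5](=O)[O:2]1`

`O=[C:5]=[CH:1]Cl.CC(C)(C)C[CH:4]=[O:2]>>CC(C)(C)C[C@H:4]1[C@H:1](Cl)[C:5](=O)[O:2]1`

One class holds both reactions shown: taken from left to right as drawn, either one is a [2+2] cycloaddition of a ketene with a carbonyl compound to a beta-lactone.

The single change between the two reactions is the halogen on C1: a fluorine atom in the fluoro member, a chlorine atom in the chloro member. The left-hand side of each reaction holds two separate molecules, a ketene and an aldehyde. In the ketene, C1 carries the halogen and one hydrogen and is double-bonded to C5, which also bears a terminal oxygen. In the aldehyde, C4 is double-bonded to O2 and carries one hydrogen and a methylene group with a tert-butyl group on it. The right-hand side of each reaction holds one molecule, a beta-lactone with a four-membered ring. That ring runs from C1 to C4, on to O2 and C5, and back to C1. The right-hand side has two bonds that the left-hand side lacks: C1-C4 and C5-O2. The double bonds of the left-hand side between those same four atoms are gone: C1-C5 drops to a single bond, and C4-O2 drops to a single bond. On both sides the halogen sits directly on C1, an atom whose bonds change: at a doubly bonded ketene carbon on the left, at a ring carbon on the right.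

Either member's reaction energy is a difference between the separate, relaxed molecules of the two sides: right-hand side less left-hand side; the reaction energies compared come from the single level B3LYP-D3(BJ)/def2-SVP, for the gas phase; structures are not part of the comparison: reactants and products are those of B3LYP-D3(BJ)/def2-SVP, and so are the harmonic frequencies; which member has the lower, that is the more negative, reaction energy is said only for differences above 1.0 kcal/mol; a molecule's zero-point-corrected energy takes in, beside the electronic energy, the energy that its harmonic vibrations keep at absolute zero. The reaction energies in electronic energy are -45.5 kcal/mol (the fluoro member) and -39.2 kcal/mol (the chloro member); the fluoro member's reaction energy is the lower of the two, by 6.3 kcal/mol. Taken in the zero-point-corrected energy, the reaction energy is -40.4 kcal/mol in the fluoro member's case and -34.3 kcal/mol in the chloro member's; the two differ by 6.1 kcal/mol, with the fluoro member the lower. The chloro member's reaction energy less the fluoro member's equals the energy of an exchange on paper, in which the chloro member's reaction runs forwards and the fluoro member's backwards. The step from electronic energy to the zero-point-corrected energy changes the reaction energy of the fluoro member by +5.1 kcal/mol and that of the chloro member by +4.9 kcal/mol; that takes the difference from +6.3 kcal/mol to +6.1 kcal/mol: a change of 0.2 kcal/mol. Within the class (461 counted pairs from 357 reactions), by size, reaction energies shift by 4.8 kcal/mol in the median and differences change by 0.2 kcal/mol; eight in ten differences change by no more than 0.4 kcal/mol; 393 pairs can be ranked in electronic energy, and in the zero-point-corrected energy the ranking is unchanged in 388, reversed in none and lost, as too close, in 5; this pair was itself counted. If the pair is a new one of this class, estimate the difference in the zero-point-corrected energy by the one in electronic energy; eight times out of ten the two lie within 0.4 kcal/mol; the lower member stays the lower in 388 of 393 pairs that can be ranked; for a single reaction energy the median shift is 4.8 kcal/mol, two times the difference's 0.2 kcal/mol or more; the counts compare one setting with the other and give no verdict on the harmonic treatment. In this pair the difference changes by 0.2 kcal/mol, within the rule's 0.4 kcal/mol; the fluoro member stays the lower member, in electronic energy and in the zero-point-corrected energy.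

How often such an estimate holds was counted on some computed cases of the class; for further cases it may hold less often.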